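The ring of atoms in which the bonds change is the six-membered one in the reaction `CO[B:7](OC)[CH2:1]/[CH:8]=[CH:4]\C.FC(F)[CH:9]=[O:6]>>CO[B:7](OC)[O:6][C@H:9](C(F)F)[C@H:4](C)[CH:8]=[CH2:1]`: it runs from B7 through C1, C8, C4, C9 and O6 back to B7. One molecule is a dimethyl allylic boronate. Its boron atom B7 bears two methoxy groups and the methylene carbon C1, and C1 is attached to C8, which is double-bonded to C4. C4 carries a methyl group, drawn cis to C1 across that double bond. The other molecule is difluoroacetaldehyde, whose carbonyl carbon C9 bears a hydrogen and a difluoromethyl group, with O6 as its carbonyl oxygen. At the aldehyde carbon, the C4-C9 bond forms and the O6-C9 bond drops to a single bond. At boron, the B7-O6 bond forms and the C1-B7 bond breaks. In the allyl chain, the C4-C8 bond drops to a single bond and the C8-C1 bond rises to a double bond. The product has C8 and C1 as a vinyl group on C4, C4 and C9 are now adjacent stereocentres, and B7 bears three oxygen atoms.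

This reaction's class has a card (a summary in numbers, counted over reactions of one class), which rests on 37 reactions of our own computing; each is, as drawn, an allylboration of an aldehyde; they all pair 2-allyl-1,3,2-dioxaborolane with an aliphatic aldehyde, or a dimethyl allylic boronate with an aliphatic aldehyde or oxazole-2-carbaldehyde; for each the path counted is the one that passes through a boat-shaped saddle point. Energies are electronic energies at ωB97M-V/def2-TZVP//B3LYP-D3(BJ)/def2-SVP in the gas phase; a barrier counts from the separated molecules. With 11.7 kcal/mol as their median, eight of ten of the card's barriers fall between 9.1 kcal/mol and 14.3 kcal/mol. As an estimate for a member left out, the median of the others has a mean absolute error of 1.8 kcal/mol; for 62% of the members it lies within two kcal/mol. For this reaction the estimate, the median of the other members, is 11.7 kcal/mol. 10.8 kcal/mol is the barrier from this reaction's own calculation. This reaction's barrier falls inside the span of eight of ten of the card's barriers. The estimate missed by 0.9 kcal/mol, too high; that is smaller than the card's mean error of 1.8 kcal/mol. At the saddle point, eight of ten of the card's reactions show C4-C9 at 2.22 Å to 2.38 Å; estimate 2.27 Å, calculation 2.36 Å; eight of ten of the card's reactions show B7-O6 at 1.52 Å to 1.62 Å; estimate 1.56 Å, calculation 1.60 Å; eight of ten of the card's reactions show C1-B7 at 1.72 Å to 1.81 Å; estimate 1.77 Å, calculation 1.76 Å.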